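`Fc1c(F)c(F)c([C:1]([CH:5]=[C:9]=[O:8])=[O:6])c(F)c1F.C[C:2]#[CH:4]`

Are O6-C2 and C9-C4 the bonds to make, and which bonds are there to break, in `Fc1c(F)c(F)c([C:1]([CH:5]=[C:9]=[O:8])=[O:6])c(F)c1F.C[C:2]#[CH:4]>>C[c:2]1[o:6][c:1](-c2c(F)c(F)c(F)c(F)c2F)[cH:5][c:9](=[O:8])[cH:4]1`?

The step drawn here, read from left to right, is a [4+2] cycloaddition of an alpha-oxoketene with an alkyne to a 4H-pyran-4-one.

Both are new bonds. O6-C2 forms between the ketone oxygen of one molecule and the alkyne carbon of the other that carries the methyl group. C9-C4 forms between the ketene carbon and the alkyne carbon that carries a hydrogen. No pair of atoms bonded on the left comes apart on the right.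

What are the two molecules on the left? `[O:8]=[C:9]=[CH:5][C:1](=[O:6])c1c(F)c(F)c(F)c(F)c1F` is the alpha-oxoketene, with the ketone oxygen O6 on C1 and the ketene oxygen O8 on C9. A pentafluorophenyl ring stands on C1, and C5 carries a hydrogen. `[CH:4]#[C:2]C` is propyne, with a methyl group on C2 and a hydrogen on C4.

What becomes of the bonds between atoms that were already joined? O6-C1 drops to a single bond, and so does C5-C9. C1-C5 rises to a double bond. C2-C4, triple on the left, is a double bond on the right.

What stands on the right? `Cc1cc(=O)cc(-c2c(F)c(F)c(F)c(F)c2F)o1` is one molecule with a ring of six atoms, five carbons and one oxygen. The two ring carbons flanking that oxygen carry the methyl group and the pentafluorophenyl group, and the ring carbon opposite it is a carbonyl carbon.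

Both reaction energies are differences between the separate, relaxed molecules of the two sides, product side less reactant side; in this class two molecules become one; the level is B3LYP-D3(BJ)/def2-SVP in the gas phase, for geometries and harmonic frequencies too. This step's reaction energy: -64.1 kcal/mol in electronic energy, -58.7 kcal/mol with zero-point energy; the correction is +5.4 kcal/mol. Joining two molecules into one turns part of their free motion into vibrations; each vibration holds zero-point energy even at absolute zero, and the product side carries more of that energy. For the 22,029 computed steps of whatever class in which two molecules become one, the largest with 28 non-hydrogen atoms, +4.5 kcal/mol is the median correction, and from +3.4 kcal/mol to +5.6 kcal/mol lie four in five; a step of an unknown class can go by this: add 4.5 kcal/mol to its electronic reaction energy, give or take 1.1 kcal/mol. That count is mostly of cycloadditions, though, and a whole class of any kind can lie outside its margin. For the 277 steps counted in this class alone the correction has a median of +5.6 kcal/mol and spans +5.1 kcal/mol to +6.2 kcal/mol in four cases of five; this step's own correction lies inside that range. Knowing the class sharpens the estimate: add 5.6 kcal/mol to the electronic reaction energy of a further step to reach the one with zero-point energy, margin 0.6 kcal/mol (how far that range reaches from its median); the two margins come from how far the corrections scatter; the error of the level itself is in neither. The coarser rule, worked on this step, gives -59.6 kcal/mol where the calculation has -58.7 kcal/mol: 0.9 kcal/mol apart, inside the coarser rule's margin of 1.1 kcal/mol. By the class's rule the estimate is -64.1 kcal/mol plus 5.6 kcal/mol, or -58.5 kcal/mol: a gap of 0.2 kcal/mol to the computed -58.7 kcal/mol, inside that rule's margin of 0.6 kcal/mol; here the class's rule comes nearer.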